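Two bonds have to be made and one broken in `[F:9][C:8][Cl:6].COc1cccc([SiH:3](C)C)c1>>COc1cccc([Si:3](C)(C)[C@@H:8]([F:9])[Cl:6])c1`: C8-Si3 and C8-H3 form, and Si3-H3 breaks. The step drawn here, read from left to right, is an insertion of a singlet carbene into the Si-H bond of a hydrosilane. The left side holds two neutral molecules. The carbene `[F:9][C:8][Cl:6]` is chlorofluorocarbene; its carbon C8 is drawn with two bonds and no hydrogen, and it carries no formal charge. The hydrosilane `COc1cccc([SiH:3](C)C)c1` is a dimethylsilane with an aryl group on silicon, a benzene ring that bears a methoxy group meta to Si3. H3 is the one hydrogen on Si3. The right side holds the single molecule `COc1cccc([Si:3](C)(C)[C@@H:8]([F:9])[Cl:6])c1`, a silane in which a chlorofluoromethyl group stands on Si3. Every atom of the two reactants stands in this one product, and the drawing has no by-product. C8 is drawn with four bonds here. Si3 has four bonds on each side of the arrow: a carbon, C8, takes the place that H3 holds in the hydrosilane. H3 has one bond on each side, to Si3 on the left and to C8 on the right. With fluorine, chlorine, hydrogen and silicon on it, C8 is a stereocentre in the product, and the drawing gives it one definite configuration. Neither reactant has a stereocentre. In this class two molecules become one; for both reaction energies the reactant side's energy is taken off the product side's: a difference between the separate, relaxed molecules of the two sides; a single level serves throughout, B3LYP-D3(BJ)/def2-SVP in the gas phase, for geometries and harmonic frequencies too; the free energies refer to 298.15 K and to ideal gases at 1 atm each; by the entropy term is meant minus the temperature times the step's change of entropy: plus where entropy falls, minus where it rises. This step has an electronic reaction energy of -76.3 kcal/mol; in free energy it stands at -58.7 kcal/mol: a correction of +17.6 kcal/mol. The entropy term alone comes to +13.3 kcal/mol: the product is one molecule where two moved and turned freely, and that motion is now vibration; the remaining +4.3 kcal/mol of the correction comes from zero-point energy and thermal enthalpy. Class aside, over 30,148 computed steps in which two molecules become one, none larger than 28 non-hydrogen atoms, +18.1 kcal/mol is the median correction, and from +16.0 kcal/mol to +19.8 kcal/mol lie four in five; so the rule by the count of molecules reads, for a step of no known class: its electronic reaction energy plus 18.1 kcal/mol, with 2.1 kcal/mol as the margin. That count is mostly of cycloadditions, though, and a whole class of any kind can lie outside its margin, often at about 15 kcal/mol. Within the class, over 41 counted steps, the correction has its median at +16.6 kcal/mol; +15.4 kcal/mol to +18.3 kcal/mol holds four of five; this step lies inside that range. The class's own rule puts the reaction energy in free energy of a further step of the class at its electronic reaction energy plus 16.6 kcal/mol, margin 1.7 kcal/mol (how far that range reaches from its median: at least four in five of the counted steps stay within that margin); both margins are on the correction between the two kinds of energy, neither on the level's own error. For this step the estimate by the count of molecules is -58.2 kcal/mol, the computed value -58.7 kcal/mol: 0.5 kcal/mol away, inside the count's margin of 2.1 kcal/mol. By the class's median, -76.3 kcal/mol plus 16.6 kcal/mol, the estimate for this step is -59.7 kcal/mol: a gap of 1.0 kcal/mol to the computed -58.7 kcal/mol, inside the class's margin of 1.7 kcal/mol; the nearer estimate is the one by the count of molecules.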